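`C[S@@:9](=[O:5])[CH2:8][CH2:6]c1ccco1`

H6-O5, H6-C6 and C8-S9 are the bonds at stake in this step: `C[S@@:9](=[O:5])[CH2:8][CH2:6]c1ccco1>>C[S:9][OH:5].c1coc([CH:6]=[CH2:8])c1`. The step drawn here, read from left to right, is a sulfoxide syn elimination.

What stands on the left? The reactant `C[S@@:9](=[O:5])[CH2:8][CH2:6]c1ccco1` is a chiral sulfoxide. S9 carries a methyl group, the oxygen O5 through a double bond, and the methylene carbon C8. C8 is joined to C6, a second methylene carbon, and C6 carries a furan ring at the ring carbon next to the ring oxygen.

What stands on the right? There are two molecules. One is `C[S:9][OH:5]`, methanesulfenic acid, in which S9 is joined to O5 by a single bond and O5 bears the former H6. The other is `[CH2:8]=[CH:6]c1ccco1`, a furan with a vinyl group at that same ring carbon; C6 and C8 are its two vinyl carbons, with C8 as the methylene end.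

Which bonds are new and which are gone? H6 passes from C6 to O5: H6-O5 is the new bond, and H6-C6 is lost. C8-S9 breaks. C6-C8 rises to a double bond.

What sits at the reacting atoms? C6 bears the furan ring, and C8 bears hydrogens alone beyond C6 and S9. S9 is a stereocentre in the reactant and has two neighbours in the product.

Only the level of the energy changes: the geometries are those of B3LYP-D3(BJ)/def2-SVP; all energies are electronic energies in the gas phase; by reaction energy is meant the difference between the separate, relaxed molecules of the two sides. From B3LYP-D3(BJ)/def2-SVP to ωB97M-V/def2-TZVP this step's reaction energy goes from 7.1 kcal/mol to 16.1 kcal/mol: the reaction energy shifts by +9.0 kcal/mol. Over 87 counted steps of this class, the same change of level shifts the reaction energy by +6.2 kcal/mol in the median, by +4.6 kcal/mol to +7.3 kcal/mol in eight of ten; this step is among those counted and lies over that span. With a further step of this class in hand, the estimate of the reaction energy at ωB97M-V/def2-TZVP is the value at B3LYP-D3(BJ)/def2-SVP plus 6.2 kcal/mol, with a margin of 1.6 kcal/mol (how far the span above reaches from its median); what the margin covers is the shift's spread among the counted steps, not the error of either level. Worked on this step, 7.1 kcal/mol plus 6.2 kcal/mol makes 13.3 kcal/mol, against 16.1 kcal/mol at ωB97M-V/def2-TZVP, 2.8 kcal/mol away, outside the margin.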